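`CC(=O)c1ccc([C:9]([CH2:4][B:8](C)C)=[O:7])cc1`

The bond B8-O7 has to form and the bond B8-C4 has to break in `CC(=O)c1ccc([C:9]([CH2:4][B:8](C)C)=[O:7])cc1>>CC(=O)c1ccc([C:9](=[CH2:4])[O:7][B:8](C)C)cc1`. As drawn, from left to right, this step is a 1,3-shift of boron from carbon to oxygen in an alpha-boryl ketone. The reactant holds one benzene ring with two side chains para to each other, each attached through a carbonyl carbon. One of them is an acetyl group, a methyl group on a carbonyl carbon. None of its atoms carries a label, and none of its bonds changes in this step. The other side chain holds every reacting atom. Its carbonyl carbon, C9, is bonded to the ring, to O7 by a double bond and to the methylene carbon C4. C4 bears two hydrogens and is joined by single bonds to C9 and to B8. B8 bears two methyl groups in addition to C4, which gives it three bonds to carbon and none to oxygen in the reactant. O7 has C9 as its sole bonding partner there. The atoms B8, C4, C9 and O7 thus stand in an open chain, with boron at one end and oxygen at the other. Beside the two changes at boron, C4-C9 rises to a double bond and C9-O7 drops to a single bond. New in the product are a terminal methylene group at C9 and an oxygen, O7, that bridges C9 and B8. B8 now bears O7 and its two methyl groups. The benzene ring and the acetyl group stand in the product as they stand in the reactant. The geometries come from B3LYP-D3(BJ)/def2-SVP; the barriers, electronic energies in the gas phase, count from the reactant at its lowest located minimum. +0.9 kcal/mol: by so much this step's barrier moves from B3LYP/def2-SVP, 8.6 kcal/mol, to B3LYP-D3(BJ)/def2-SVP, 9.5 kcal/mol. Its class, 41 steps computed alike, has a median of +0.9 kcal/mol for that change, with eight of ten from +0.1 kcal/mol to +1.4 kcal/mol: this step lies inside that span. What to allow for on a next step of this class computed alike: 0.8 kcal/mol around the barrier at B3LYP/def2-SVP with the class's median added, as in eight of ten or more of these steps. For this step too the sum came within the allowance: 9.5 kcal/mol, 0.0 kcal/mol from its barrier at B3LYP-D3(BJ)/def2-SVP; with nothing added the two barriers lie 0.9 kcal/mol apart; this step is one of the 41 steps counted.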